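The ring of reacting atoms at the saddle point of `O=C[C:1]([CH:7]=[CH2:2])=[CH2:5].CC/[CH:3]=[N:9]/C>>CC[C@@H:3]1[CH2:2][CH:7]=[C:1](C=O)[CH2:5][N:9]1C` has six members: C1, C7, C2, C3, N9 and C5. This saddle point is the exo one, with ethyl as the reference group. The step drawn here, read from left to right, is a hetero-Diels-Alder reaction of a diene with a heterodienophile.

In the diene `[CH2:2]=[CH:7][C:1](=[CH2:5])C=O`, C1 carries the aldehyde group and is bonded to the methylene end C5 and to C7, which is in turn bonded to the methylene end C2. In the heterodienophile `CC/[CH:3]=[N:9]/C`, C3 carries the ethyl group, N9 carries a methyl group, and a double bond joins the two. Reading across the arrow, two bonds form, C2-C3 and C5-N9. C3-N9 drops to a single bond, as do C2-C7 and C1-C5, and C7-C1 rises to a double bond. The product `CC[C@@H:3]1[CH2:2][CH:7]=[C:1](C=O)[CH2:5][N:9]1C` is a six-membered ring that holds N9, with the aldehyde group on C1 and the ethyl group on C3.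

The structures leave several questions open. How high is the barrier to this ring closure? What is the energy of the reaction as a whole? And how far do these two numbers differ from one level of theory to another while the structures stay as they are?

The saddle point and the minima on both sides were optimised at B3LYP-D3(BJ)/def2-SVP, and each other level in this discussion is a single point on those geometries. The level is B3LYP-D3(BJ)/def2-SVP in the gas phase, the energies are given in electronic energy and a barrier is counted from the separated molecules, unless something else is named. For this step the calculation finds an 8.8 kcal/mol barrier at B3LYP-D3(BJ)/def2-SVP in the gas phase, in electronic energy, above the separated molecules. Across the whole step comes a reaction energy of -36.6 kcal/mol at B3LYP-D3(BJ)/def2-SVP in the gas phase, in electronic energy, between the separate, relaxed molecules of the two sides.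

What follows concerns this one saddle point and its minima, and it gives no ruling between levels. What does M06-2X/6-311+G(d,p) make of the step? Its single point on the saddle point yields an 11.2 kcal/mol barrier at M06-2X/6-311+G(d,p)//B3LYP-D3(BJ)/def2-SVP in the gas phase, in electronic energy, above the separated molecules. Beside it stands a reaction energy of -37.7 kcal/mol at M06-2X/6-311+G(d,p)//B3LYP-D3(BJ)/def2-SVP in the gas phase, in electronic energy, between the separate, relaxed molecules of the two sides. Set against B3LYP-D3(BJ)/def2-SVP, M06-2X/6-311+G(d,p)//B3LYP-D3(BJ)/def2-SVP raises the barrier, counted from the separated molecules, by 2.4 kcal/mol; both barriers are in electronic energy in the gas phase.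

The same questions then go to ωB97X-D/6-311+G(d,p), with the structures untouched. The saddle point here has a 12.0 kcal/mol barrier at ωB97X-D/6-311+G(d,p)//B3LYP-D3(BJ)/def2-SVP in the gas phase, in electronic energy, above the separated molecules. The step as a whole comes with a reaction energy of -38.7 kcal/mol at ωB97X-D/6-311+G(d,p)//B3LYP-D3(BJ)/def2-SVP in the gas phase, in electronic energy, between the separate, relaxed molecules of the two sides. Set against B3LYP-D3(BJ)/def2-SVP, ωB97X-D/6-311+G(d,p)//B3LYP-D3(BJ)/def2-SVP raises the barrier, counted from the separated molecules, by 3.2 kcal/mol; both barriers are in electronic energy in the gas phase.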